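The forecaster could see the two drawn molecules, the product, the list of bonds that change, and the level and medium for which a barrier was asked. It could see no energy, no length and no bond order. In the naming used below, partner A is `C[C:3](C)=[NH:7]`, which bears C3 and N7, and partner B is `C[C:9]([NH2:6])=O`, which bears N6 and C9. The product is `C[C:9](=O)[NH:7][C:3](C)(C)[NH2:6]`. As drawn, C3-N6 forms and N7-C9 forms, C9-N6 breaks, and the double bond C3-N7 drops to a single bond. No hydrogen changes place: N6 keeps its two hydrogens and N7 keeps its one. The atoms C3, N7, C9 and N6 close a ring of four atoms at the transition state.

From these structures the forecaster reasoned that an exchange through so small a ring would be costly. It reasoned that the orbitals of the forming and breaking bonds would be poorly aligned. The bond to be cleaved was thought to be strengthened by delocalization of the lone pair of N6 into the carbonyl group. The forecaster inferred that N6 would be a poor nucleophile until its bond to C9 had loosened. The imine carbon was expected to be a weak electrophile. Some help was expected from the carbonyl oxygen, which the forecaster pictured as taking up electron density while N7 adds. The forecaster judged N7 to be a reasonable nucleophile toward C9. With no solvent and nothing to relay charge, a high barrier was expected. For the geometry, the forecaster expected the bond from N7 to C9 to be already short at the saddle point. The bond from C3 to N6 was expected to be still long, since N6 was thought to turn nucleophilic only once released. All the bond changes were pictured as partway through, so the forecaster guessed a central transition state.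

The optimised saddle point carries a single imaginary frequency of 606i cm-1, and along the path the bonds change in one stage. The geometry of the ring comes next. Between imine carbon and amide nitrogen, the structure has C3-N6 measuring 1.89 Å at the transition state. On this distance, the forecast of 2.05 Å for C3-N6 was 0.16 Å too long. The other new contact appears as N7-C9 measuring 1.84 Å. The forecast of 1.65 Å for N7-C9 was 0.19 Å too short. The amide bond that is given up shows C9-N6 measuring 1.58 Å, against C9-N6 measuring 1.36 Å at the reactant end of the path.

How far each bond has come is a question of bond orders; charges are IAO charges and bond orders are Wiberg bond orders in the IAO basis, at B3LYP-D3(BJ)/def2-SVP. For the two new bonds, the bond order of C3-N6 at the transition state, 0.48, and that of N7-C9, 0.48, are about the same. Counted as progress, C3-N6 stands at 48% of its change in bond order at the transition state, and N7-C9 stands at 40% of its change in bond order. For the bond to be cleaved, C9-N6 stands at 37% of its change in bond order. Over the ring as a whole, the three forming and breaking bonds have made 42% of their change in bond order on average. As to the place of the saddle point along the path, the blind forecast that the transition state would be central holds: the transition state is central.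

The cost of reaching this geometry remains, and a convention is needed for it: what follows is electronic energy at ωB97M-V/def2-TZVP on geometries from B3LYP-D3(BJ)/def2-SVP in the gas phase wherever nothing else is named, with each barrier counted from the separated molecules. The climb can be divided between the two molecules, where the 13.2 kcal/mol of electronic energy to distort partner A, the 30.1 kcal/mol of electronic energy to distort partner B and the electronic interaction energy of -0.6 kcal/mol between them add up to the barrier of 42.7 kcal/mol in electronic energy above the separated molecules at B3LYP-D3(BJ)/def2-SVP in the gas phase. At the reference level the calculation finds a barrier of 45.8 kcal/mol in electronic energy above the separated molecules at ωB97M-V/def2-TZVP//B3LYP-D3(BJ)/def2-SVP in the gas phase. Regarding this height, the blind forecast of 48.0 kcal/mol for the barrier in electronic energy above the separated molecules at ωB97M-V/def2-TZVP//B3LYP-D3(BJ)/def2-SVP in the gas phase was 2.2 kcal/mol too high.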